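Question: in the step `C[N:4]([C:1](C(F)F)=[O:9])[Si:3](C)(C)C>>C/[N:4]=[C:1](\C(F)F)[O:9][Si:3](C)(C)C`, which bonds change and how high is the barrier?

Answer: As drawn, N4 carries three groups: a methyl group, a trimethylsilyl group and the acyl carbon C1. C1 carries N4, the carbonyl oxygen O9 and a difluoromethyl group. Si3 is the silicon of the trimethylsilyl group: three methyl groups sit on it, and its fourth bond runs to N4. O9 is bonded to C1 alone, by a double bond. N4 and O9 are both neighbours of C1, so N4, C1 and O9 form a chain of three atoms with the silicon on one end.

On the product side the same atoms are joined differently. Si3 now stands on O9, O9 is joined to C1 by a single bond, and N4 is joined to C1 by a double bond. N4 keeps its methyl group, C1 keeps its difluoromethyl group, and Si3 keeps its three methyl groups. Reactant and product are isomers: one molecule goes in, one comes out, and the trimethylsilyl group has passed from nitrogen to oxygen. One bond forms and one breaks: Si3-O9 forms and Si3-N4 breaks. The other two bonds stay in place and change order: N4-C1 rises to a double bond and C1-O9 drops to a single bond.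

The height of the barrier takes a calculation on the saddle point of this shift. No structure was relaxed in a solvent: each number there rests on single points at the gas-phase geometries and is set against the gas phase; energies are electronic, at B3LYP-D3(BJ)/def2-SVP, the barrier counted from the minimum at the reactant end of the path; 0.5 kcal/mol or less counts as about the same. In the calculation the shift of Si3 from N4 to O9 has a barrier of 20.5 kcal/mol in the gas phase. In acetonitrile the conductor-like model raises the barrier by 0.9 kcal/mol and SMD raises it by 0.6 kcal/mol. In toluene the conductor-like model raises the barrier by 0.5 kcal/mol and SMD raises it by 0.3 kcal/mol: both count as about the same as in the gas phase. Between the two solvents in the conductor-like model the barrier differs by 0.4 kcal/mol, which counts as about the same. Charges are IAO charges. The labelled atoms are, as drawn, the silicon Si3, the nitrogen N4, the carbon C1 and the oxygen O9, and at them Si3-O9 forms, Si3-N4 breaks, N4-C1 rises to a double bond and C1-O9 drops to a single bond. The labelled atoms bear about as much charge, whatever its sign, at the transition state as at the reactant end of the path. In every 100 steps computed alike whose labelled atoms bear about as much charge, signs aside, at the transition state, acetonitrile in the conductor-like model lowers the barrier in 51, raises it in 16 and leaves it about the same in 33: this step belongs to the 16 with the higher barrier; in SMD acetonitrile raises this step's barrier.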